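`CCC[CH2:1][OH:7].C1CC1[N:8]=[CH2:5]>>CCC[CH:1]=[O:7].C1CC1[NH:8][CH3:5]`

`CCC[CH2:1][OH:7].COC[N:8]=[CH2:5]>>CCC[CH:1]=[O:7].COC[NH:8][CH3:5]`

The pair shown is made of two reactions of a single class: each time, from left to right as drawn, an uncatalysed transfer of two hydrogens from an alcohol to an imine.

One change separates the two drawings: the group on N8 is a cyclopropyl ring in the cyclopropyl member and a methoxymethyl chain in the methoxymethyl member. The left-hand side of each member holds the alcohol `CCC[CH2:1][OH:7]` plus an imine: `C1CC1[N:8]=[CH2:5]` in the cyclopropyl member, `COC[N:8]=[CH2:5]` in the methoxymethyl member. The right-hand side of each holds the aldehyde `CCC[CH:1]=[O:7]` plus a secondary amine: `C1CC1[NH:8][CH3:5]` in the cyclopropyl member, `COC[NH:8][CH3:5]` in the methoxymethyl member. Bonds, for both members alike: H1-C5 and H7-N8 are new on the right-hand side, while H1-C1 and O7-H7 are gone. C5-N8 drops to a single bond, and C1-O7 rises to a double bond. The varied group is bonded directly to N8 on both sides, which puts it on an atom whose bonds change: on the left N8 is the imine nitrogen, on the right the amine nitrogen carrying the former H7. In the cyclopropyl member the attachment point is a ring carbon, with the other two ring carbons further off. In the methoxymethyl member it is a methylene carbon, with the ether oxygen next along and its methyl carbon beyond that.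

The level B3LYP-D3(BJ)/def2-SVP and electronic energy are common to the four reaction energies; the four numbers rest on the structures optimised in the gas phase; one definition serves both members: right-hand side less left-hand side, taken between the separate, relaxed molecules of the two sides; lower means further towards the negative; at 1.0 kcal/mol or less apart, two reaction energies are too close to call.

In the gas phase the cyclopropyl member shows a reaction energy of -9.2 kcal/mol, the methoxymethyl member one of -13.1 kcal/mol; the difference comes to 3.9 kcal/mol, and the lower value belongs to the methoxymethyl member.

The reaction energies in a conductor-like polarizable continuum model of toluene are -8.9 kcal/mol (the cyclopropyl member) and -13.2 kcal/mol (the methoxymethyl member); the difference comes to 4.3 kcal/mol, and the lower value belongs to the methoxymethyl member.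

Subtracting the cyclopropyl member's reaction energy from the methoxymethyl member's gives the energy of a formal exchange: the methoxymethyl member's reaction forwards, the cyclopropyl member's backwards.

As the medium changes, the cyclopropyl member's reaction energy shifts by +0.3 kcal/mol, the methoxymethyl member's by -0.1 kcal/mol: the difference goes from -3.9 kcal/mol to -4.3 kcal/mol, a change of 0.4 kcal/mol.

From 126 reactions of this class 136 pairs were formed and counted: signs aside, the median is 0.3 kcal/mol for a reaction energy's shift and 0.3 kcal/mol for a difference's change, and 0.5 kcal/mol bounds the change in eight pairs out of ten; ranking is possible in the gas phase for 93 pairs: in the conductor-like model of toluene the ranking comes out the same in 93, opposite in none, too close to call in none; the pairs counted for the class include this pair.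

For a pair of the class that was not counted, estimate the difference in the conductor-like model of toluene by the one in the gas phase; eight times out of ten the two lie within 0.5 kcal/mol; of the 93 ranked pairs the ranking survives in 93; here the difference is no steadier than a single reaction energy, whose median shift is 0.3 kcal/mol against 0.3 kcal/mol; the accuracy of the continuum model is not what these counts test.

Held against that rule, this pair's difference changes by 0.4 kcal/mol, within the rule's 0.5 kcal/mol; the ranking is the same both times: the methoxymethyl member lies lower in the gas phase and in the conductor-like model of toluene.

How often such an estimate holds was counted on some computed cases of the class; for further cases it may hold less often.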